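Right. I begin at the reactant end of the path, with the structures as drawn: `C1COC(/[CH:6]=[CH:1]\[CH2:2][O:8][C:4]#[N:5])O1>>C1COC([C@@H:6]([N:5]=[C:4]=[O:8])[CH:1]=[CH2:2])O1`. I read the left side atom by atom. C6 carries a five-membered ring with two oxygens in it, and that ring stands unchanged on the right side. C6 is double-bonded to C1. C1 is joined to C2, a methylene carbon. C2 holds O8, O8 holds C4, and C4 is triple-bonded to N5, so the end of the chain is a cyano group on oxygen. Now the right side. N5 sits on C6, C4 is double-bonded to both N5 and O8, and C1 and C2 share a terminal double bond. C6 is a stereocentre on that side.

As drawn, from left to right, this step is a [3,3]-sigmatropic rearrangement of an allylic cyanate or thiocyanate to an isocyanate or isothiocyanate.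

I write down what has to change. N5-C6 forms. O8-C2 breaks. C4-O8 rises to a double bond. C2-C1 rises to a double bond. C1-C6 drops to a single bond. N5-C4 is drawn triple on the left and double on the right. I count the chain that carries all this: C6, C1, C2, O8, C4, N5. That is six atoms, so the new bond joins the two ends of the chain. At the transition state the reacting atoms form a ring of six atoms.

I fix my conventions now. Unless the sentence names something else, read every energy as electronic energy at B3LYP-D3(BJ)/def2-SVP in the gas phase and every barrier as measured from the minimum at the reactant end of the path. By bond order is meant the Wiberg bond order in the IAO basis, by charge the IAO charge.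

I start walking the path. The pairs to watch are N5 with C6, then O8 with C2. 2% into the stretch of the path in which the bonds change, the electronic energy at B3LYP-D3(BJ)/def2-SVP in the gas phase stands at 9.0 kcal/mol above the minimum at the reactant end of the path; N5-C6 is 2.79 Å long (bond order 0.02), O8-C2 is 1.58 Å long (0.75).

I take the open matters one at a time. How high is the barrier? The climb comes out as a barrier of 16.7 kcal/mol above the minimum at the reactant end of the path, in electronic energy at B3LYP-D3(BJ)/def2-SVP in the gas phase. Beside it stands a barrier of 20.8 kcal/mol above the minimum at the reactant end of the path, in electronic energy at ωB97M-V/def2-TZVP//B3LYP-D3(BJ)/def2-SVP in the gas phase.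

Where on the way does the transition state lie? The transition state lies at 33% of the stretch of the path in which the bonds change.

Do the two drawn bond changes run together or one after the other? Along the path N5-C6 lags behind O8-C2.

I keep walking and look at the same two pairs of atoms again, N5 with C6, then O8 with C2. 48% into the stretch of the path in which the bonds change, the electronic energy at B3LYP-D3(BJ)/def2-SVP in the gas phase stands at 14.5 kcal/mol above the minimum at the reactant end of the path; N5-C6 is 2.26 Å long (bond order 0.31), O8-C2 is 2.21 Å long (0.19). The path goes on beyond the point at 48% of that stretch: the energy there is still 43.7 kcal/mol above the minimum at the product end of the path. The calculation gives a reaction energy of -29.2 kcal/mol between the minima at the two ends of the path, in electronic energy at B3LYP-D3(BJ)/def2-SVP in the gas phase.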